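In `CNc1n[nH:5][cH:6][cH:1]1` a five-membered ring carries a methylamino group on the carbon next to C1. C1 bears the hydrogen H1 and is bonded to C6, which holds a hydrogen of its own and is joined to the ring nitrogen N5, itself an N-H centre. The product `CNC1=[C+:1][CH2:6][NH:5][N-]1` is drawn with the former H1 on C6, so that C6 becomes a methylene carbon, while C1 is left with a formal positive charge and the nitrogen beside N5 with a formal negative one. Read from the two drawings, C1-H1 breaks and C6-H1 forms. At the saddle point C1, C6 and H1 make up a three-membered ring of reacting atoms, and N5 stands outside it. The geometries of the saddle point and of the minima on both sides come from B3LYP-D3(BJ)/def2-SVP in the gas phase; every other level is a single point on them. How high is the barrier for moving a hydrogen between neighbouring ring carbons, and how does the number differ among the levels applied to this one saddle point? A convention is needed before any energy: barriers are counted from the minimum at the reactant end of the path; unless something else is named they are given in electronic energy, in the gas phase, at B3LYP-D3(BJ)/def2-SVP. For the hydrogen shift, the barrier in electronic energy above the minimum at the reactant end of the path in the gas phase, always with the saddle point and the minima on both sides as optimised at B3LYP-D3(BJ)/def2-SVP, comes to 80.4 kcal/mol at B3LYP-D3(BJ)/def2-SVP, 80.2 kcal/mol at B3LYP/def2-SVP and 78.7 kcal/mol at ωB97M-V/def2-TZVP.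

The second question concerns the energy of the charge-separated product relative to the reactant. The geometry's own level yields a reaction energy of 77.2 kcal/mol in electronic energy between the minima at the two ends of the path at B3LYP-D3(BJ)/def2-SVP in the gas phase. With the dispersion term left out, the calculation finds a reaction energy of 77.0 kcal/mol in electronic energy between the minima at the two ends of the path at B3LYP/def2-SVP//B3LYP-D3(BJ)/def2-SVP in the gas phase. The remaining single point comes to a reaction energy of 76.8 kcal/mol in electronic energy between the minima at the two ends of the path at ωB97M-V/def2-TZVP//B3LYP-D3(BJ)/def2-SVP in the gas phase.

Now the shifts of the barrier against the geometry's own level. As for the dispersion term, at B3LYP-D3(BJ)/def2-SVP, in electronic energy, the D3(BJ) dispersion term moves the barrier, counted from the minimum at the reactant end of the path, by 0.2 kcal/mol, which counts as about the same. For the remaining level, in electronic energy in the gas phase, the change from B3LYP-D3(BJ)/def2-SVP to ωB97M-V/def2-TZVP//B3LYP-D3(BJ)/def2-SVP lowers the barrier, counted from the minimum at the reactant end of the path, by 1.6 kcal/mol.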